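Let us begin with what the forecaster could see, and what it could not. It had the drawn structures, the list of bonds that change, the level and the medium. It had no number from the calculation, and at this stage neither do you. Here is the step as drawn: `C[C@@H:3]1[CH:8]=[C:5](Br)[CH2:7][C:2](=O)[O:6]1>>C/[CH:3]=[CH:8]\[C:5](Br)=[CH2:7].O=[C:2]=[O:6]`

As drawn, from left to right, this step is a retro-hetero-Diels-Alder loss of carbon dioxide from a 3,6-dihydro-2-pyranone to a diene.

Walk round the ring with me. C3 carries the methyl group and is bonded to O6 and to C8. C8 is double-bonded to C5, which carries the bromine. C5 is joined to the methylene carbon C7, and C7 is joined to the carbonyl carbon C2, which closes back onto O6. That gives a six-membered ring. What has to happen? C7-C2 breaks and C3-O6 breaks. C7-C5 rises to a double bond, C8-C3 rises to a double bond, O6-C2 rises to a double bond, and C5-C8 drops to a single bond. On the right you get the diene `C=C(Br)/C=C\C` and the small molecule `O=C=O`.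

Now put yourself in the forecaster's place. What should such a ring do on its way apart? The forecaster reasoned that six electrons would move around the cyclic array in one pericyclic event. It judged C3-O6 to be the weaker of the two breaking bonds. It expected the methyl group on C3 to assist that cleavage. It expected C7-C2 to lag, and it pictured C3-O6 stretched further than C7-C2 at the transition state.

And how hard should the climb be? The forecaster reasoned that the lactone would be a stable, well-bound ring. It thought the gain from the diene and from carbon dioxide would arrive only once both bonds had largely broken. It expected the methyl and bromine substituents to lower the barrier only modestly.

Where on the path should the top lie? The forecaster assumed the overall change would be close to thermoneutral or slightly endothermic. It pictured both bonds as partly broken at the top, and it guessed a central transition state.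

Now open the calculation. Energies are given in electronic energy with zero-point energy at ωB97M-V/def2-TZVP//B3LYP-D3(BJ)/def2-SVP in the gas phase, unless something else is named, and a barrier is counted from the reactant at its lowest located minimum.

Start with the balance of the whole step, which comes to a reaction energy of 1.5 kcal/mol in electronic energy with zero-point energy between the separate, relaxed molecules of the two sides at ωB97M-V/def2-TZVP//B3LYP-D3(BJ)/def2-SVP in the gas phase.

And the climb? The calculation arrives at a barrier of 46.6 kcal/mol in electronic energy with zero-point energy above the reactant at its lowest located minimum at ωB97M-V/def2-TZVP//B3LYP-D3(BJ)/def2-SVP in the gas phase.

The blind forecast of 38.0 kcal/mol for the barrier in electronic energy with zero-point energy above the reactant at its lowest located minimum at ωB97M-V/def2-TZVP//B3LYP-D3(BJ)/def2-SVP in the gas phase came out 8.6 kcal/mol too low.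

Next, the geometry. How long is each breaking bond? Take the carbon-carbon bond to begin with. In the optimised structures you find C7-C2 measuring 1.52 Å at the reactant end of the path, and then C7-C2 measuring 1.77 Å at the transition state.

The forecast of 2.05 Å for C7-C2 came out 0.28 Å too long.

For the carbon-oxygen bond the calculation has C3-O6 measuring 1.44 Å at the reactant end of the path, and then C3-O6 measuring 2.25 Å at the transition state.

The forecast of 2.20 Å for C3-O6 came out 0.05 Å too short, which counts as a hit.

What motion carries the molecule across the pass? The computed structure has a single imaginary frequency of 517i cm-1. Within that motion, C7-C2 makes up 59% of the stretching of the two breaking bonds in the imaginary mode, and C3-O6 makes up 41% of the stretching of the two breaking bonds in the imaginary mode.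

Lengths are one measure, and electrons give you another. Here bond orders are Wiberg bond orders in the IAO basis and charges are IAO charges, at B3LYP-D3(BJ)/def2-SVP.

Look at the breaking pair again in these terms. The calculation assigns a C7-C2 bond order of 0.61 at the transition state and a C3-O6 bond order of 0.23.

What of the bonds that are building up? On the diene side you meet a C7-C5 bond order of 1.27 and a C8-C3 bond order of 1.45. The old ring double bond stands at a C5-C8 bond order of 1.41, and the departing fragment has an O6-C2 bond order of 1.52.

How far has each breaking bond come, then? C7-C2 has made 35% of its change in bond order, and C3-O6 has made 74% of its change in bond order.

Now the course of the path. The path has a single stage, and along the path C3-O6 changes before C7-C2.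

For the two bonds as a pair, on average the two breaking bonds stand at 55% of their change in bond order at the transition state, with a synchronicity of 0.65 at the transition state.

The blind forecast that the transition state would be central holds: this is a central transition state.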